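Student: What happens in `CC(=O)N(C)c1cn[c:5]([N:9]=[N+:4]=[N-:6])[n:1]c1>>CC(=O)N(C)c1cn[c:5]2[n:9][n:4][n:6][n:1]2c1`, and how high is the barrier of that step?

Tutor: Start with what sits on the reacting atoms. The six-membered ring is a pyrimidine with two ring nitrogens. C5 is the carbon between them, and it carries the azide through N9. The chain runs on from N9 to the central nitrogen N4 and ends at the terminal nitrogen N6. N1 is one of the two ring nitrogens beside C5, and it bears no substituent. The other ring nitrogen has no label; as drawn the two are equivalent, so closure on that side gives the same product. Across the ring from C5 stands the carbon with the amide group, attached through an amide nitrogen that also bears a methyl group and an acetyl group. That group carries no label, and its bonds are drawn alike on both sides of the arrow.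

Now set the two sides next to each other. Nothing enters and nothing leaves: one molecule goes over into an isomer, and every hydrogen stays on its carbon. As drawn, the azide has a formal plus on N4 and a formal minus on N6, and the product has no formal charges. N6 ends up bonded to N1, so the end of the chain joins the ring nitrogen beside its own point of attachment. The product holds a new five-membered ring of four nitrogens and one carbon, fused to the six-membered ring. C5 and N1 are the two atoms shared by those rings. One new bond is drawn, and the step is a ring closure. How high is the saddle point on the way there?

Energies are electronic, at B3LYP-D3(BJ)/def2-SVP; the barrier is counted from the minimum at the reactant end of the path; each number in a solvent rests on single points at the gas-phase geometries and is set against the gas phase; 0.5 kcal/mol or less counts as about the same. In the calculation, this ring closure has a barrier of 24.7 kcal/mol in the gas phase. The new bond at that saddle point is N1-N6, between a ring nitrogen and the end of the azide. With the conductor-like model, acetonitrile lowers the barrier by 1.8 kcal/mol; toluene lowers it by 0.9 kcal/mol. With SMD, acetonitrile lowers the barrier by 2.7 kcal/mol; toluene lowers it by 1.6 kcal/mol. The two continuum models part most for acetonitrile: SMD gives a barrier 0.9 kcal/mol lower than the conductor-like model. The charges are IAO charges. The labelled atoms are the ring nitrogen N1, the ring carbon C5 that bears the azide, and the three azide nitrogens N9, N4 and N6, counted outward from C5; N1-N6 is the new bond, C5-N9 gains double-bond character, and N4-N6 falls in bond order. At the transition state the labelled atoms bear 0.39 e less charge, signs aside, than at the reactant end of the path. Take 100 steps computed alike whose labelled atoms bear over 0.10 e less charge, signs aside, at the transition state: acetonitrile in the conductor-like model lowers the barrier in 31 of them, leaves it about the same in 36 and raises it in 33; this step is among the 31 with the lower barrier; in SMD acetonitrile lowers this step's barrier.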